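Take one diene and eight aldehydes: when the group near the aldehyde carbon changes, which distance at the transition state goes along with the barrier? Here is the reaction for one member, and I want you to keep your eye on the atom labels: `CS/[CH:5]=[CH:9]/[CH:3]=[CH2:4].c1cc(C[CH:1]=[O:8])co1>>CS[C@@H:5]1[CH:9]=[CH:3][CH2:4][C@@H:1](Cc2ccoc2)[O:8]1`.

What do you see? In the diene `CS/[CH:5]=[CH:9]/[CH:3]=[CH2:4]`, C5 carries the methylthio group and C4 is the methylene end. In the aldehyde `c1cc(C[CH:1]=[O:8])co1`, C1 is the carbonyl carbon and O8 is its oxygen. Two bonds form, C4-C1 and C5-O8, and the reacting atoms form a ring of six atoms at the transition state. Look along that ring and you find the rest of the change as drawn. C3-C9 rises to a double bond. C4-C3 drops to a single bond, C9-C5 drops to a single bond, and C1-O8 drops to a single bond as well. All eight members share this reaction.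

What differs, then? Only the aldehyde, and in it only one group. In every member C1 carries a methylene carbon, and the varied group hangs on that methylene carbon. You can see that the group stands one carbon away from C1, outside the ring of reacting atoms.

How do the members sort as drawn? Two are furyl members, with a five-membered ring holding one oxygen: the 2-furyl member `O=CCc1ccco1` and the 3-furyl member you have just met. Two are pyridyl members, with a six-membered ring holding one nitrogen: the 3-pyridyl member `O=CCc1cccnc1` and the 4-pyridyl member `O=CCc1ccncc1`. The 1,3-dioxolan-2-yl member `O=CCC1OCCO1` also has a five-membered ring, but this one holds two oxygens, both on the carbon joined to the methylene. The ethoxycarbonyl member `CCOC(=O)CC=O` joins through a carbonyl carbon. In the ethoxy member `CCOCC=O` and the fluoro member `O=CCF`, an oxygen and a fluorine stand directly on the methylene carbon.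

How high is the climb for each? To put numbers on it, one convention comes in: what follows is electronic energy at ωB97M-V/def2-TZVP on geometries from B3LYP-D3(BJ)/def2-SVP in the gas phase, with each barrier counted from the separated molecules, wherever nothing else is named. We will take the members in pairs, and you can build up the scale as we go. Here is one pair: the barrier in electronic energy above the separated molecules at ωB97M-V/def2-TZVP//B3LYP-D3(BJ)/def2-SVP in the gas phase for the 3-furyl member, 19.7 kcal/mol, and that for the 1,3-dioxolan-2-yl member, 19.8 kcal/mol, are about the same. A second pair sets two unlike groups side by side: the barrier in electronic energy above the separated molecules at ωB97M-V/def2-TZVP//B3LYP-D3(BJ)/def2-SVP in the gas phase for the ethoxycarbonyl member, 17.8 kcal/mol, and that for the 2-furyl member, 18.4 kcal/mol, are about the same. The third pair is this: the barrier in electronic energy above the separated molecules at ωB97M-V/def2-TZVP//B3LYP-D3(BJ)/def2-SVP in the gas phase for the 3-pyridyl member, 18.5 kcal/mol, and that for the ethoxy member, 18.7 kcal/mol, are about the same. And for the fourth, the barrier in electronic energy above the separated molecules at ωB97M-V/def2-TZVP//B3LYP-D3(BJ)/def2-SVP in the gas phase for the fluoro member, 18.6 kcal/mol, and that for the 4-pyridyl member, 17.9 kcal/mol, are about the same. Now look at the spread: over the eight members you have a range of 2.0 kcal/mol between the lowest and the highest value of the barrier in electronic energy above the separated molecules at ωB97M-V/def2-TZVP//B3LYP-D3(BJ)/def2-SVP in the gas phase in the series.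

Let us go inside the transition state. A second convention is needed here: by bond order is meant the Wiberg bond order in the IAO basis, at B3LYP-D3(BJ)/def2-SVP. How far have the forming bonds come? The two forming bonds have made 41% of their change in bond order on average at the transition state of the 1,3-dioxolan-2-yl member. Beside it, the two forming bonds have made 38% of their change in bond order on average at the transition state of the fluoro member. Which of the two new bonds has come further? C4-C1 is further along than C5-O8 at the transition state of the 2-furyl member. Ask the same of a second member: at the transition state of the fluoro member, C5-O8 is less advanced than C4-C1. How evenly do the two bonds change? You can read a synchronicity of 0.68 at the transition state of the 1,3-dioxolan-2-yl member, and next to it a synchronicity of 0.58 at the transition state of the 4-pyridyl member.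

Where on the path does the transition state stand? The transition state of the 2-furyl member is central, and the transition state of the 1,3-dioxolan-2-yl member is central. Turn now to the pyridyl members: the transition state of the 4-pyridyl member is early, and the transition state of the 3-pyridyl member is early.

One distance remains to be read, member by member. The optimised structures give C5-O8 measuring 2.17 Å at the transition state of the 1,3-dioxolan-2-yl member, C5-O8 measuring 2.18 Å at the transition state of the 2-furyl member and C5-O8 measuring 2.18 Å at the transition state of the ethoxy member. In three others you find C5-O8 measuring 2.20 Å at the transition state of the 3-furyl member, C5-O8 measuring 2.22 Å at the transition state of the ethoxycarbonyl member and C5-O8 measuring 2.26 Å at the transition state of the 4-pyridyl member. The remaining two have C5-O8 measuring 2.26 Å at the transition state of the fluoro member and C5-O8 measuring 2.26 Å at the transition state of the 3-pyridyl member. Does this distance go along with the barrier?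

Among the eight members, in every pair that differs in both, the lower barrier in electronic energy above the separated molecules at ωB97M-V/def2-TZVP//B3LYP-D3(BJ)/def2-SVP in the gas phase goes with the longer C5-O8 distance at the transition state; in four further pairs the barrier differs though that distance does not.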